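`N#C[C:6]1=[C:5](C(F)F)[O:8][C:9](=[O:2])[C:4]1=[O:10]`

A: Take the five-membered ring as drawn: C4, C5, C6, O8 and C9. C9 carries the exocyclic oxygen O2 and is bonded to both O8 and C4. C4 carries the exocyclic oxygen O10.

B: And the substituents?

A: C6, bonded to C4, bears the cyano group. C5, bonded to O8, bears the difluoromethyl group. C6-C5 is the double bond of the ring.

B: Then draw the step.

A: `N#C[C:6]1=[C:5](C(F)F)[O:8][C:9](=[O:2])[C:4]1=[O:10]>>N#C[C:6]([C:5](C(F)F)=[O:8])=[C:4]=[O:10].[C-:9]#[O+:2]`

B: So C9 and O2 leave the ring as one small fragment. Which bonds have to go?

A: O8-C9 breaks and C9-C4 breaks. In the open chain that stays behind, O8-C5 rises to a double bond, C6-C5 drops to a single bond and C4-C6 rises to a double bond; in the fragment that leaves, C9-O2 rises to a triple bond.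

A: The step drawn here, read from left to right, is a loss of carbon monoxide from a furan-2,3-dione to an alpha-oxoketene.

B: Where do the geometries come from?

A: The saddle point and the minima on both sides were optimised at B3LYP-D3(BJ)/def2-SVP. The levels B3LYP/def2-SVP and ωB97X-D/6-311+G(d,p) are single points on those geometries.

B: Two things are open, then. How far does each of the other levels shift the barrier, and how high is the barrier at each level?

A: We take the shifts ahead of the values, on this footing: the setting, unless another is named: electronic energy, B3LYP-D3(BJ)/def2-SVP, the gas phase, with a barrier measured from the minimum at the reactant end of the path.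

B: Begin with B3LYP/def2-SVP, which keeps the basis set. What does that step do to the barrier?

A: Going from B3LYP-D3(BJ)/def2-SVP to B3LYP/def2-SVP//B3LYP-D3(BJ)/def2-SVP, in electronic energy in the gas phase, moves the barrier, counted from the minimum at the reactant end of the path, by 0.6 kcal/mol: the two values count as about the same.

B: And the level with another functional and another basis set?

A: Going from B3LYP-D3(BJ)/def2-SVP to ωB97X-D/6-311+G(d,p)//B3LYP-D3(BJ)/def2-SVP, in electronic energy in the gas phase, moves the barrier, counted from the minimum at the reactant end of the path, by 0.2 kcal/mol: the two values count as about the same.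

B: Now the barriers themselves, with the level of the geometry in front and the others in the same order.

A: With the saddle point and the minima on both sides kept as optimised at B3LYP-D3(BJ)/def2-SVP, the barrier in electronic energy above the minimum at the reactant end of the path in the gas phase comes to 24.7 kcal/mol at B3LYP-D3(BJ)/def2-SVP, 25.3 kcal/mol at B3LYP/def2-SVP and 24.5 kcal/mol at ωB97X-D/6-311+G(d,p).

B: What separates the two ends of the path, where the fragment has left the ring?

A: The calculation yields a 15.8 kcal/mol reaction energy in electronic energy between the minima at the two ends of the path at B3LYP-D3(BJ)/def2-SVP in the gas phase. Beside it stands a 15.2 kcal/mol reaction energy in electronic energy between the minima at the two ends of the path at B3LYP/def2-SVP//B3LYP-D3(BJ)/def2-SVP in the gas phase. Then comes a 10.0 kcal/mol reaction energy in electronic energy between the minima at the two ends of the path at ωB97X-D/6-311+G(d,p)//B3LYP-D3(BJ)/def2-SVP in the gas phase.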